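For the step `CC(C)(C)[n:9]1[n:5][cH:3][n:1][n:4]1>>CC(C)(C)[N-:9][N+:5]#[CH:3].[N:1]#[N:4]`, how high is the barrier, how long are the two breaking bonds at the transition state, and where on the path does that transition state lie?

The forecaster could see the structures, the bonds that change, the level and the medium, and it could see no number of the calculation. The step drawn here, read from left to right, is a loss of dinitrogen from a 2-substituted tetrazole to a nitrile imine. The drawing shows a five-membered ring of C3 and four nitrogen atoms, with a tert-butyl group on N9. Going round the ring, N9 is joined to N5, N5 to C3, C3 to N1, N1 to N4, and N4 back to N9. C3-N1 and N9-N4 break. That frees N1 and N4 as dinitrogen. The remaining fragment keeps the chain from C3 through N5 to N9, and it is drawn with a triple bond between C3 and N5 and a negative charge on N9.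

The forecaster reasoned that the stabilization of the ring had to be given up before the triple bond of dinitrogen was complete. It also reasoned that the nitrile imine would be a high-energy dipole. The forecaster judged the barrier by these two costs. The forecaster mistook C3-N1 for the weaker of the two breaking bonds, though the nitrogen-nitrogen bond N9-N4 is the weaker, and thought that C3 would already be building a triple bond. It expected C3-N1 to be the longer bond at the transition state, with N9-N4 the shorter. The forecaster reasoned that the products would lie high above the ring and that both bonds would already be well stretched, so it expected a late transition state.

Now the calculation, and the energies come first. On energies, unless something else is named, an energy here is an electronic energy at ωB97M-V/def2-TZVP on geometries from B3LYP-D3(BJ)/def2-SVP in the gas phase and a barrier is counted from the minimum at the reactant end of the path. The calculation gives a barrier that comes to 52.2 kcal/mol in electronic energy above the minimum at the reactant end of the path at ωB97M-V/def2-TZVP//B3LYP-D3(BJ)/def2-SVP in the gas phase. The blind forecast of 40.0 kcal/mol for the barrier in electronic energy above the minimum at the reactant end of the path at ωB97M-V/def2-TZVP//B3LYP-D3(BJ)/def2-SVP in the gas phase lies 12.2 kcal/mol under the calculated value. For the step as a whole, next comes a reaction energy that comes to 24.7 kcal/mol in electronic energy between the minima at the two ends of the path at ωB97M-V/def2-TZVP//B3LYP-D3(BJ)/def2-SVP in the gas phase.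

The geometry answers the second part of the question. The optimised ring has a C3-N1 distance of 1.35 Å at the reactant end of the path, and the saddle point has a C3-N1 distance of 1.80 Å at the transition state. The forecast of 2.10 Å for C3-N1 is 0.30 Å longer than the calculated value. The other ring bond that breaks starts from an N9-N4 distance of 1.32 Å at the reactant end of the path and arrives at an N9-N4 distance of 2.22 Å at the transition state. The forecast of 1.90 Å for N9-N4 is 0.32 Å shorter than the calculated value.

The last part of the question concerns the bonding along the path. The charges are IAO charges and the bond orders are of Wiberg's kind, in the IAO basis, at B3LYP-D3(BJ)/def2-SVP. The saddle point has a C3-N1 bond order of 0.54 at the transition state and an N9-N4 bond order of 0.30. The remaining ring bonds show a C3-N5 bond order of 1.88, an N4-N1 bond order of 2.54 and an N5-N9 bond order of 1.49. The path runs in one stage, with a synchronicity of 0.89 at the transition state. Along the path N9-N4 changes before C3-N1. C3-N1 has made 62% of its change in bond order at the transition state, and N9-N4 has made 77% of its change in bond order. On average the two breaking bonds stand at 70% of their change in bond order. The blind forecast that the transition state would be late holds: the saddle point is late.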